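As drawn, the reaction is `C/[CH:4]=[CH:8]/[CH:1]=[CH:6]/Cl.Clc1ccc(C[CH:5]=[O:9])cc1>>C[C@@H:4]1[CH:8]=[CH:1][C@H:6](Cl)[O:9][C@H:5]1Cc1ccc(Cl)cc1`. In the diene unit, the four carbons run C4, C8, C1, C6: a methyl group sits on C4 and a chlorine atom on C6, the two ends of the unit, while C8 and C1 carry hydrogen. The other molecule is an aldehyde. Its C5 bears O9 by a double bond, one hydrogen, and a methylene group that leads to a benzene ring with a chlorine para to that methylene. In the product these groups stand on a six-membered ring of C4, C8, C1, C6, O9 and C5, with the methyl group on C4, the chlorine on C6 and the chlorobenzyl group on C5. C4-C5 and C6-O9 form. C5-O9, C4-C8 and C1-C6 each drop to a single bond, and C8-C1 rises to a double bond.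

As drawn, from left to right, this step is a hetero-Diels-Alder reaction of a diene with a heterodienophile. At the saddle point the reacting atoms form a ring of six atoms, and the transition state is exo. That saddle point and the minima on both sides were optimised at B3LYP-D3(BJ)/def2-SVP, and each other level below is a single point on those geometries.

Two questions stand open. How high is the barrier at the geometry's own level, and what does the reaction energy come to? And what do the two single-point levels give for this same saddle point, and how far do their numbers lie from those of the geometry's own level?

The level is B3LYP-D3(BJ)/def2-SVP in the gas phase, the energies are given in electronic energy and a barrier is counted from the separated molecules, unless something else is named. For the saddle point, the calculation finds a barrier that comes to 18.1 kcal/mol in electronic energy above the separated molecules at B3LYP-D3(BJ)/def2-SVP in the gas phase. From the two molecules to the ring, the computed result is a reaction energy of -31.9 kcal/mol in electronic energy between the separate, relaxed molecules of the two sides at B3LYP-D3(BJ)/def2-SVP in the gas phase.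

Take M06-2X/6-31G(d) next, on the same optimised structures. The saddle point there comes out with a barrier that comes to 20.5 kcal/mol in electronic energy above the separated molecules at M06-2X/6-31G(d)//B3LYP-D3(BJ)/def2-SVP in the gas phase. Beside it stands a reaction energy of -37.9 kcal/mol in electronic energy between the separate, relaxed molecules of the two sides at M06-2X/6-31G(d)//B3LYP-D3(BJ)/def2-SVP in the gas phase. With B3LYP-D3(BJ)/def2-SVP as the reference, M06-2X/6-31G(d)//B3LYP-D3(BJ)/def2-SVP gives a barrier, counted from the separated molecules, that is 2.4 kcal/mol higher, in electronic energy in the gas phase.

A further single point on the same optimised structures brings a barrier that comes to 21.7 kcal/mol in electronic energy above the separated molecules at ωB97X-D/def2-SVP//B3LYP-D3(BJ)/def2-SVP in the gas phase. For the step from the two molecules to the ring it yields a reaction energy of -37.1 kcal/mol in electronic energy between the separate, relaxed molecules of the two sides at ωB97X-D/def2-SVP//B3LYP-D3(BJ)/def2-SVP in the gas phase. With B3LYP-D3(BJ)/def2-SVP as the reference, ωB97X-D/def2-SVP//B3LYP-D3(BJ)/def2-SVP gives a barrier, counted from the separated molecules, that is 3.6 kcal/mol higher, in electronic energy in the gas phase.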